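`CC(=O)OC[Se:7]C.C[C:8](=[O:1])[O:4][OH:2]`

Two groups sit on the selenium atom Se7 of `C[Se]COC(C)=O`: a methyl group and a methylene group whose carbon also bears the single-bonded oxygen of an acetate ester. The other reactant, `C[C:8](=[O:1])[O:4][OH:2]`, is peroxyacetic acid: its carbon C8 bears a methyl group, the carbonyl oxygen O1 and the oxygen O4, and O4 is joined to O2, which carries the hydrogen H2. The step as drawn is `CC(=O)OC[Se:7]C.C[C:8](=[O:1])[O:4][OH:2]>>CC(=O)OC[Se@:7](C)=[O:2].C[C:8]([OH:1])=[O:4]`. The step drawn here, read from left to right, is an oxidation of a selenide to the selenoxide by a peracid. On the product side stand the selenoxide `CC(=O)OC[Se@:7](C)=[O:2]` and acetic acid, `C[C:8](=[O:4])[OH:1]`. The new bond Se7-O2 is drawn as a double bond, and the drawing gives Se7 a defined configuration. The peroxide bond O2-O4 breaks, and the O2-H2 bond breaks as well. H2 passes to O1, where the H2-O1 bond forms. At C8, the C8-O1 bond drops to a single bond and O4-C8 rises to a double bond; in the acid, O1 is the hydroxyl oxygen and O4 the carbonyl oxygen. The comparison is of electronic energies in the gas phase; by reaction energy is meant the difference between the separate, relaxed molecules of the two sides; the two levels differ in how the energy is computed, not in the structures: the geometries are those of B3LYP-D3(BJ)/def2-SVP. This step's reaction energy reads -24.0 kcal/mol at B3LYP-D3(BJ)/def2-SVP and -30.0 kcal/mol at B3LYP-D3(BJ)/def2-TZVP; that is a shift of -6.0 kcal/mol. Among the 47 steps counted for this class, shifts run from -7.6 kcal/mol to -5.8 kcal/mol in eight cases of ten, with a median of -7.0 kcal/mol; among those counted, this step lies inside that span. For a further step of this class, its reaction energy at B3LYP-D3(BJ)/def2-SVP less 7.0 kcal/mol stands for the one at B3LYP-D3(BJ)/def2-TZVP, allowing 1.2 kcal/mol (how far that span reaches from its median); it is the shift's spread that the margin measures: how near either level comes to the true value is another matter. On this step: -24.0 kcal/mol less 7.0 kcal/mol gives -31.0 kcal/mol; at B3LYP-D3(BJ)/def2-TZVP the calculation gives -30.0 kcal/mol; the difference, 1.0 kcal/mol, is inside the margin; the rule aside, 6.0 kcal/mol separates the value at B3LYP-D3(BJ)/def2-SVP from the value at B3LYP-D3(BJ)/def2-TZVP.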